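The bonds at stake in `CO[C@H:8]1[CH:1]=[C:4](Cl)[C:9]1=O>>CO/[CH:8]=[CH:1]\[C:4](Cl)=[C:9]=O` are C9-C8, which has to be broken, and three others that change order: C9-C4, C1-C8 and C4-C1. No pair of atoms that is unbonded in the reactant is bonded in the product. The reactant `CO[C@H:8]1[CH:1]=[C:4](Cl)[C:9]1=O` is a cyclobutenone, a four-membered carbocycle closed by C8, C1, C4 and C9. C9 is the ketone carbon. C4 carries the chlorine and is doubly bonded to C1, C1 carries one hydrogen, and C8 carries the methoxy group and one hydrogen and is the stereocentre of the molecule. C9-C8 joins the ketone carbon to that stereocentre, and it is the one bond of the list that is drawn in the reactant and absent from the product. C9-C8 breaks, so the ring opens and a chain of the same four carbons remains, running C8, C1, C4, C9. C9-C4 rises to a double bond, which gives C9 two double bonds, one to oxygen and one to C4: this is the ketene unit. C1-C8 rises to a double bond, and C4-C1 drops to a single bond. The reactant as drawn has two double bonds, the product three, and the ring bond is what is given up. The product `CO/[CH:8]=[CH:1]\[C:4](Cl)=[C:9]=O` is a vinylketene with the chlorine on C4, and the methoxy group and the chlorine stay on the carbons that held them. Its C1-C8 double bond is drawn with the methoxy group and C4 on the same side, and C8 is a stereocentre no longer. All of these changes belong to the same step, which links the two minima through one saddle point. How high is that saddle point?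

Energies are electronic, at B3LYP-D3(BJ)/def2-SVP; the barrier is counted from the minimum at the reactant end of the path; each number in a solvent rests on single points at the gas-phase geometries and is set against the gas phase; 0.5 kcal/mol or less counts as about the same. For this ring opening the calculation finds a barrier of 32.1 kcal/mol in the gas phase. For acetonitrile, the conductor-like model raises the barrier by 1.3 kcal/mol; SMD raises it by 1.8 kcal/mol. For toluene, the conductor-like model raises the barrier by 0.7 kcal/mol; SMD raises it by 1.2 kcal/mol. In the conductor-like model the barrier comes out 0.6 kcal/mol higher in acetonitrile than in toluene. Charges are IAO charges. The labelled atoms are the ring carbons of the reactant as drawn, C8, C1, C4 and C9, and the bonds that change at them are C9-C8, C9-C4, C1-C8 and C4-C1. The labelled atoms bear about as much charge, whatever its sign, at the transition state as at the reactant end of the path. In every 100 steps computed alike whose labelled atoms bear about as much charge, signs aside, at the transition state, acetonitrile in the conductor-like model lowers the barrier in 51, raises it in 16 and leaves it about the same in 33: this step belongs to the 16 with the higher barrier; in SMD acetonitrile raises this step's barrier.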